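How high is the barrier of this cycloaddition step at the level where its geometry was found, and what do other levels give on those same structures?

In `CC/[CH:5]=[N+:6](/C)[CH2-:9]`, C5 bears an ethyl group and one hydrogen and is drawn double-bonded to N6, N6 bears a methyl group and a formal positive charge, and C9 is a methylene end with a formal negative charge, joined to N6. In `C/[CH:4]=[CH:1]/C`, C4 and C1 are joined by the double bond, and each bears one methyl group and one hydrogen. Drawn in full, the step is `CC/[CH:5]=[N+:6](/C)[CH2-:9].C/[CH:4]=[CH:1]/C>>CC[C@H:5]1[N:6](C)[CH2:9][C@H:1](C)[C@H:4]1C`.

As drawn, from left to right, this step is a 1,3-dipolar cycloaddition of an azomethine ylide to an alkene.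

Two bonds form, C5-C4 and C9-C1. C5-N6 drops to a single bond, and so does C4-C1. The product, `CC[C@@H:5]1[C@H:4](C)[C@@H:1](C)[CH2:9][N:6]1C`, has a ring of five atoms, N6, C5, C4, C1 and C9, with the ethyl group still on C5 and a methyl group on each of C4, C1 and N6. The formal charges are gone. At the saddle point, the reacting atoms form a ring of five atoms.

The saddle point and the minima on both sides were optimised at B3LYP-D3(BJ)/def2-SVP, and every other level below is a single point on those structures. What is open can be put as questions. How high is the saddle point at each level? What reaction energy does each level give? How large is the shift of each single point against the level of the geometry?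

What follows is electronic energy at B3LYP-D3(BJ)/def2-SVP in the gas phase, with each barrier counted from the separated molecules, wherever nothing else is named.

For the optimised saddle point itself, the calculation gives a barrier of 2.7 kcal/mol in electronic energy above the separated molecules at B3LYP-D3(BJ)/def2-SVP in the gas phase. The single points come next, and they start with a barrier of 13.2 kcal/mol in electronic energy above the separated molecules at B3LYP/def2-SVP//B3LYP-D3(BJ)/def2-SVP in the gas phase. The single point on another basis set comes to a barrier of 12.1 kcal/mol in electronic energy above the separated molecules at B3LYP/6-31G(d)//B3LYP-D3(BJ)/def2-SVP in the gas phase. The last single point, with another functional, yields a barrier of 4.2 kcal/mol in electronic energy above the separated molecules at ωB97X-D/def2-SVP//B3LYP-D3(BJ)/def2-SVP in the gas phase.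

Now the reaction energies, in the same order. The optimised minima come to a reaction energy of -64.8 kcal/mol in electronic energy between the separate, relaxed molecules of the two sides at B3LYP-D3(BJ)/def2-SVP in the gas phase. The first single point on them yields a reaction energy of -55.0 kcal/mol in electronic energy between the separate, relaxed molecules of the two sides at B3LYP/def2-SVP//B3LYP-D3(BJ)/def2-SVP in the gas phase. Another basis set gives a reaction energy of -57.6 kcal/mol in electronic energy between the separate, relaxed molecules of the two sides at B3LYP/6-31G(d)//B3LYP-D3(BJ)/def2-SVP in the gas phase. Another functional gives a reaction energy of -75.2 kcal/mol in electronic energy between the separate, relaxed molecules of the two sides at ωB97X-D/def2-SVP//B3LYP-D3(BJ)/def2-SVP in the gas phase.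

What remains is the shift of each barrier against the level of the geometry, again in the same order. For the first single point, in electronic energy in the gas phase, the change from B3LYP-D3(BJ)/def2-SVP to B3LYP/def2-SVP//B3LYP-D3(BJ)/def2-SVP raises the barrier, counted from the separated molecules, by 10.5 kcal/mol. On the other basis set, in electronic energy in the gas phase, the change from B3LYP-D3(BJ)/def2-SVP to B3LYP/6-31G(d)//B3LYP-D3(BJ)/def2-SVP raises the barrier, counted from the separated molecules, by 9.4 kcal/mol (this shift includes the effect of dropping the dispersion correction). With the other functional, in electronic energy in the gas phase, the change from B3LYP-D3(BJ)/def2-SVP to ωB97X-D/def2-SVP//B3LYP-D3(BJ)/def2-SVP raises the barrier, counted from the separated molecules, by 1.5 kcal/mol. Outside that comparison, ωB97M-V/def2-TZVP, which benchmarks usually find more accurate, gives this step a barrier of 6.7 kcal/mol and a reaction energy of -68.4 kcal/mol on the same geometries.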